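`[CH:8]#[N+:5][NH-:1].CC(=O)OC[C:2]1=[CH:4]CCCC1>>CC(=O)OC[C@@:2]12CCCC[C@@H:4]1[NH:1][N:5]=[CH:8]2`

`[CH:8]#[N+:5][NH-:1].CCOC(=O)[C:2]1=[CH:4]CCCC1>>CCOC(=O)[C@@:2]12CCCC[C@@H:4]1[NH:1][N:5]=[CH:8]2`

As drawn, from left to right, either reaction is a 1,3-dipolar cycloaddition of a nitrile imine to an alkene.

The two structures differ in one group, the one on C2: the acetoxymethyl member bears there a methylene carbon that carries an acetate oxygen, and the ethoxycarbonyl member bears an ethyl ester joined through its carbonyl carbon. All else in the starting materials is common to both reactions. The shared partner is the parent nitrile imine, with a hydrogen on C8, a formal positive charge on N5, and a hydrogen and a formal negative charge on N1. The other partner is in each case a cyclohexene whose ring double bond runs between C2 and C4, and C4 bears one hydrogen. In each reaction C8-C2 forms and N1-C4 forms, while C2-C4 drops to a single bond and C8-N5 goes from a triple to a double bond. As drawn, no bond breaks. The changed group stands directly on C2, an atom that takes on a new bond. Each product is bicyclic: a five-membered ring of C2, C4, N1, N5 and C8, with a double bond between N5 and C8 and a hydrogen on N1, is fused along C2-C4 to the six-membered carbocycle. C2 is now a quaternary centre holding the changed group, and C4 keeps its hydrogen.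

The energies at both levels rest on the geometries optimised at B3LYP-D3(BJ)/def2-SVP; the numbers compared are electronic energies in the gas phase; which barrier is the lower is said only for gaps over 1.0 kcal/mol; the zero of both barriers is the separated molecules.

The acetoxymethyl member's barrier stands at 5.9 kcal/mol and the ethoxycarbonyl member's at 4.2 kcal/mol at B3LYP-D3(BJ)/def2-SVP: the ethoxycarbonyl member has the lower barrier, by 1.7 kcal/mol.

At B3LYP-D3(BJ)/def2-TZVP the calculation gives 8.9 kcal/mol for the acetoxymethyl member and 7.5 kcal/mol for the ethoxycarbonyl member: the two lie 1.4 kcal/mol apart, and the ethoxycarbonyl member has the lower barrier.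

The acetoxymethyl member's barrier moves by +3.0 kcal/mol from B3LYP-D3(BJ)/def2-SVP to B3LYP-D3(BJ)/def2-TZVP, the ethoxycarbonyl member's by +3.3 kcal/mol; the ethoxycarbonyl member's barrier less the acetoxymethyl member's makes a gap of -1.7 kcal/mol before the change and of -1.4 kcal/mol after, a move of 0.3 kcal/mol.

Taking the counted pairs of the class together, 51 pairs of 66 reactions, the sizes of the moves have these medians: 2.6 kcal/mol for a barrier, 0.2 kcal/mol for a gap; for eight of ten gaps the move is 0.4 kcal/mol or less; of the 34 pairs whose gap is called at B3LYP-D3(BJ)/def2-SVP, the order at B3LYP-D3(BJ)/def2-TZVP is the same in 31, the reverse in none and too close to call in 3; this pair is among those counted.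

With a further pair of the class in view, the gap at B3LYP-D3(BJ)/def2-SVP carries over to B3LYP-D3(BJ)/def2-TZVP as it is, within 0.4 kcal/mol in eight cases of ten; a barrier by itself moves by 2.6 kcal/mol in the median, at least twice as far as a gap (0.2 kcal/mol); what is counted is what the change of level does to a pair's gap, not the error of either level.

The gap of this pair moves by 0.3 kcal/mol, which lies within the 0.4 kcal/mol that covers eight cases of ten; and the order stands: the lower barrier is the ethoxycarbonyl member's at B3LYP-D3(BJ)/def2-SVP and at B3LYP-D3(BJ)/def2-TZVP.

How often such an estimate holds was counted on some computed cases of the class; for further cases it may hold less often.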